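`c1ccc([C:6]#[N+:2][N-:8][C:4](c2ccco2)=[O:1])cc1`

A phenyl ring sits on C6 and a furan ring, joined through the carbon next to its oxygen, sits on C4; the step as drawn is `c1ccc([C:6]#[N+:2][N-:8][C:4](c2ccco2)=[O:1])cc1>>c1ccc(-[c:6]2[o:1][c:4](-c3ccco3)[n:8][n:2]2)cc1`. Between those two carbons runs a short chain. C6 carries a triple bond to N2, N2 is joined by a single bond to N8, and N8 is joined by a single bond to C4. N2 bears a formal plus charge and N8 a formal minus charge, so the two charges sit on neighbouring nitrogens. C4 is a carbonyl carbon, with O1 doubly bonded to it. Read from one end, the atoms run C6, N2, N8, C4, O1, and the carbon at one end and the oxygen at the other are still unconnected.

Now the product. Here O1 is bonded to both C6 and C4, so a ring closes. It is a five-membered oxadiazole ring, holding one oxygen, two nitrogens and two carbons, and it carries the phenyl ring and the furan ring on its two carbons. The drawing of the product has no formal charges left. Counting bonds, one new bond appears, C6-O1, and no bond breaks. The rest is a reshuffling of bonds along the chain. C6-N2 drops from a triple to a double bond in a drawing of the ring with localised bonds. N8-C4 rises to a double bond. C4-O1 drops to a single bond. Neither the phenyl ring nor the furan ring takes part in these changes, and no hydrogen moves. Starting material and product are isomers. How high is the barrier between the open chain and the ring?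

Each number in a solvent rests on single points at the gas-phase geometries, in electronic energy at B3LYP-D3(BJ)/def2-SVP, and is set against the gas phase; the barrier is counted from the minimum at the reactant end of the path; up to 0.5 kcal/mol counts as about the same. For this ring closure the calculation gives a barrier of 7.0 kcal/mol in the gas phase. For acetonitrile, the conductor-like model raises the barrier by 1.4 kcal/mol; SMD raises it by 1.6 kcal/mol. For toluene, the conductor-like model raises the barrier by 0.8 kcal/mol; SMD raises it by 1.4 kcal/mol. In the conductor-like model the barrier comes out 0.6 kcal/mol higher in acetonitrile than in toluene. The charges are IAO charges. The labelled atoms are, as drawn, C6 with its phenyl ring, the nitrogens N2 and N8, C4 with its furan ring and the carbonyl oxygen O1, and the bonds that change at them are C6-O1, which forms, N8-C4, which rises to a double bond, C6-N2, which drops to a double bond, and C4-O1, which drops to a single bond. The labelled atoms bear about as much charge, whatever its sign, at the transition state as at the reactant end of the path. In every 100 steps computed alike whose labelled atoms bear about as much charge, signs aside, at the transition state, acetonitrile in the conductor-like model lowers the barrier in 46, raises it in 18 and leaves it about the same in 36: this step belongs to the 18 with the higher barrier; in SMD acetonitrile raises this step's barrier.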